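`O=[C:4]1CN[CH:7]=[N:9][O:5]1`

Which bonds have to be made and broken at N9, C4, C7 and O5? You start from the drawing: `O=[C:4]1CN[CH:7]=[N:9][O:5]1>>O=[C:4]1CN[CH:7]2[N:9]1[O:5]2`. In this step a carbon-nitrogen bond forms, a carbon-oxygen bond forms, a carbon-oxygen bond breaks and a carbon-nitrogen double bond becomes a single bond; the steps of its class, steps that start from one molecule, taken from a public data set and computed anew, all share this pattern of bonds between the same elements. Of a structure only the changing bonds, and which of them have an atom in common, decide on membership; 9 non-hydrogen atoms is the largest member's size.

What is the reactant? You have a six-membered ring, and going round it you meet C4, a methylene group, a nitrogen bearing one hydrogen, C7, N9 and O5. C4 is a carbonyl carbon: it carries a doubly bonded oxygen outside the ring, the methylene group and O5. C7 carries one hydrogen and the ring nitrogen, and it has a double bond to N9. N9 bears no hydrogen and has a single bond to O5.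

What changes at these four atoms? C4-O5 breaks and N9-C4 forms. C7-O5 forms, and C7-N9 drops to a single bond. At the saddle point the reacting atoms form a ring of four atoms.

And the product? It has two new rings that share C7-N9: a three-membered ring of C7, N9 and O5, and a five-membered ring of C4, the methylene group, the nitrogen, C7 and N9. C4 now bears N9, C7 bears O5 and its hydrogen, and N9 has three single bonds.

Both barriers are electronic energies in the gas phase, counted from the minimum at the reactant end of the path, on geometries from B3LYP-D3(BJ)/def2-SVP. From B3LYP/def2-SVP to B3LYP-D3(BJ)/def2-SVP this step's barrier goes from 66.2 kcal/mol to 66.5 kcal/mol: by +0.3 kcal/mol. Of its class 74 steps are computed alike: for them that move has a median of -0.4 kcal/mol, and eight of ten lie between -1.6 kcal/mol and +0.2 kcal/mol: this step lies over the upper end of that span. The class's median move is small, -0.4 kcal/mol, so it is the allowance that counts; for a next step of this class computed alike, add the class's median to its barrier at B3LYP/def2-SVP and allow 1.2 kcal/mol either way for the barrier at B3LYP-D3(BJ)/def2-SVP: it held in eight of ten or more of these steps. Taken as it is, this step's barrier at B3LYP/def2-SVP misses the one at B3LYP-D3(BJ)/def2-SVP by 0.3 kcal/mol; with the median added the sum reads 65.8 kcal/mol and misses by 0.7 kcal/mol: within the allowance; here the barrier at B3LYP/def2-SVP taken as it is lies nearer than the sum; that allowance is the span's longer side from the median: a step can lie beyond the end nearer the median and within the allowance. This step is one of the 74 steps counted.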